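Let us put the step on the board: `n1(-c2[c:8]([cH:11][c:10]([cH:6]c2)F)[O:3][C:7](C)(C)[CH:5]=[CH2:4])c(N)nc2ccccc12>>c1(N)n(c2ccccc2n1)C1=C[CH:6]=[C:10]([C@@H:11]([C:8]1=[O:3])[CH2:4][CH:5]=[C:7](C)C)F`. The forecaster thought at once that the ring would have to give up being a benzene ring, so the step should be costly. The change drawn is a Claisen rearrangement of an allyl aryl ether.

We read the drawing slowly. In the reactant, O3 bridges ring carbon C8 and the tertiary carbon C7. C7 carries two methyl groups and the alkene carbon C5, whose partner C4 is a terminal methylene. The ring carbon C11 bears a hydrogen and sits between C8 and C10, and C10 carries the fluorine. The other ring carbon beside C8 carries the aminobenzimidazolyl group through a nitrogen. In the product, C4-C11 has formed and C7-O3 is gone, with a ketone at C8, a double bond between C5 and C7, and C4-C5 now a single bond.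

What would someone holding only these structures say? The forecaster reasoned that the two methyl groups should stabilise partial positive charge at C7 and weaken the bond to oxygen. It argued that the new trisubstituted double bond should help as well. The forecaster expected a more dissociative transition state as a result. The aminobenzimidazolyl group should push the allyl unit toward C11 and help slightly. The forecaster judged the fluorine nearly neutral, since its withdrawal and its lone-pair donation would pull against each other. The forecaster reasoned that bonding at the methylene should be easy, yet that the forming bond should remain long. The forecaster concluded that the barrier should lie below that of the unsubstituted parent. It concluded too that C4-C11 and C7-O3 should both be long at the transition state, with the forming bond slightly the longer.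

Now to the numbers. The neural network potential OrbMol v2 provided both geometries and energies. Numbers mean gas-phase electronic energy, counted from the reactant-side minimum.

For the climb over this step the calculation yields a 30.5 kcal/mol barrier. The blind guess of 31.0 kcal/mol for the barrier ended up 0.5 kcal/mol too high. The product side comes with a reaction energy of 8.3 kcal/mol, from start to end of the path. The barrier is that of a single initial conformer.

Let us look at the saddle point, bond by bond. GFN2-xTB gave the bond orders, of Wiberg's kind. Around C11 we find C8-C11 with a bond order of 1.20 at the saddle and C11-C10 with a bond order of 1.26. The oxygen and the far side of the ring give O3-C8 with a bond order of 1.44 and C10-C6 with a bond order of 1.51. In the allyl chain we read C5-C7 with a bond order of 1.41 and C4-C5 with a bond order of 1.49. The two bonds drawn as forming and breaking show C4-C11 with a bond order of 0.31 and C7-O3 with a bond order of 0.22.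

That brings us to the lengths. The reactant has a C7-O3 separation of 1.47 Å at the reactant end, and the saddle point has a C7-O3 separation of 2.19 Å in the transition structure. The guess of 2.38 Å for C7-O3 proved 0.19 Å too long. On the new carbon-carbon bond, the product has C4-C11 of length 1.58 Å at the product end, and the saddle point has C4-C11 of length 2.20 Å at the saddle point. The forecast of 2.45 Å for C4-C11 proved 0.25 Å too long. The potential stands in for ωB97M-V/def2-TZVPD. A fit to DFT on related steps lowered the energy of the saddle point by three tenths of a kcal/mol.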